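`C[Si:2](C)(C)[C:8](c1cccc(C#N)c1)=[O:5]`

Si2-O5 has to be made and Si2-C8 has to be broken in the reaction as drawn: `C[Si:2](C)(C)[C:8](c1cccc(C#N)c1)=[O:5]>>C[Si:2](C)(C)[O:5][C:8]c1cccc(C#N)c1`. As drawn, from left to right, this step is a 1,2-shift of silicon from carbon to oxygen in an acylsilane. In the reactant, `C[Si:2](C)(C)[C:8](=[O:5])c1cccc(C#N)c1`, C8 is a carbonyl carbon with three neighbours: Si2, O5 and a carbon of the aryl ring. Its link to O5 is drawn as a double bond, and O5 is terminal, bonded to C8 alone. Si2 carries three methyl groups, and C8 is its fourth neighbour. None of C8, O5 and Si2 bears a hydrogen, and the structure is drawn with no formal charge. The aryl ring is a benzene ring of six carbon atoms. Its two substituents are the acyl group and a cyano group, in a meta relation, with one ring carbon between their points of attachment. The cyano group is linked to C8 through the ring, and none of its bonds appears among those that change. In this step, Si2-C8 breaks, Si2-O5 forms, and C8-O5 drops to a single bond. What is new in the product, `C[Si:2](C)(C)[O:5][C:8]c1cccc(C#N)c1`, is the silicon-oxygen link. Si2 now has O5 as its fourth neighbour beside the three methyl groups, and O5 now bears both Si2 and C8. C8 now bears O5 and the aryl ring as its two neighbours, a divalent carbene carbon as drawn. Electronic energies in the gas phase, barriers from the reactant at its lowest located minimum; both levels on geometries from B3LYP-D3(BJ)/def2-SVP. The barrier of this step: 34.0 kcal/mol at B3LYP/def2-SVP; 36.2 kcal/mol at B3LYP-D3(BJ)/def2-SVP; the move, +2.2 kcal/mol. That move has a median of +1.4 kcal/mol in its class (43 steps computed alike) and runs from +0.5 kcal/mol to +2.1 kcal/mol in eight of ten: this step lies over the upper end of that span. The barrier at B3LYP/def2-SVP with the class's median added came within 0.9 kcal/mol of the barrier at B3LYP-D3(BJ)/def2-SVP in eight of ten or more of these steps: allow for as much on a next step of the class. For this step too the sum came within the allowance: 35.4 kcal/mol, 0.8 kcal/mol from its barrier at B3LYP-D3(BJ)/def2-SVP; that allowance is the span's longer side: a step can lie beyond the nearer end of the span and within the allowance; without the median added the miss is 2.2 kcal/mol; this step is itself among the 43 steps counted.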